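`Fc1ccc([N:1]=[N+:9]=[N-:6])cc1.C/[CH:3]=[CH:4]/[N+](=O)[O-]`

Two bonds have to be made, N1-C3 and N6-C4, and C3-C4 drops to a single bond, as does N1-N9. The reaction as drawn is `Fc1ccc([N:1]=[N+:9]=[N-:6])cc1.C/[CH:3]=[CH:4]/[N+](=O)[O-]>>C[C@@H:3]1[N:1](c2ccc(F)cc2)[N:9]=[N:6][C@H:4]1[N+](=O)[O-]`. As drawn, from left to right, this step is a 1,3-dipolar cycloaddition of an azide to an alkene.

Take nothing on trust, the drawing included, and check it atom by atom. N1 is the azide nitrogen that carries the benzene ring, with the fluorine para to N1 on that ring. N9 is the middle nitrogen of the azide, and N6 is its terminal nitrogen. On the other side of the arrow's left half, C3 carries the methyl group and C4 carries the nitro group, and the double bond between them is drawn trans. The drawing marks no bond as broken outright. N9 and N6 are joined by a double bond on both sides of the arrow.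

Now walk round the ring in the product: N1 is bonded to C3 and to N9, N9 to N6, N6 to C4, and C4 back to C3. The product therefore holds a five-membered ring of three nitrogens and two carbons. The benzene ring stays on N1, the methyl group on C3 and the nitro group on C4.

Every number needs its terms stated. The level is B3LYP-D3(BJ)/def2-SVP in the gas phase, the energies are given in electronic energy and a barrier is counted from the complex of the two partners, unless something else is named. Bond orders are Wiberg bond orders in the IAO basis.

What separates N1 from C3, and N6 from C4? Once 3% of the stretch of the path in which the bonds change lies behind, the electronic energy at B3LYP-D3(BJ)/def2-SVP in the gas phase has come to 8.7 kcal/mol above the complex of the two partners; N1-C3 measures 2.45 Å (bond order 0.07), N6-C4 measures 2.63 Å (0.04).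

Where does the transition state lie? 45% of the stretch of the path in which the bonds change lies before the transition state.

And how far have the bond changes come there? Judged by how far the bond changes have come at the transition state, 37% on average (under 40% early, over 60% late), the transition state is early; the per cent of the stretch says where it lies on the way, which is another measure.

How high is that saddle point? The calculation gives a 19.0 kcal/mol barrier at B3LYP-D3(BJ)/def2-SVP in the gas phase, in electronic energy, above the complex of the two partners, with a 21.9 kcal/mol barrier at ωB97M-V/def2-TZVP//B3LYP-D3(BJ)/def2-SVP in the gas phase, in electronic energy, above the complex of the two partners beside it.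

Along the path the bonds change in one stage.

What do N1-C3 and N6-C4 measure further along? Once 74% of the stretch of the path in which the bonds change lies behind, the electronic energy at B3LYP-D3(BJ)/def2-SVP in the gas phase has come to 8.1 kcal/mol above the complex of the two partners; N1-C3 measures 1.72 Å (bond order 0.75), N6-C4 measures 1.89 Å (0.68). At 74% of that stretch the path is not yet at its end: the energy there lies 24.9 kcal/mol above the minimum at the product end of the path. Over the step as drawn, the computed result is a -16.8 kcal/mol reaction energy at B3LYP-D3(BJ)/def2-SVP in the gas phase, in electronic energy, between the minima at the two ends of the path.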